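`O=C[C:5]([CH:8]=[CH2:2])=[CH2:7].Brc1ccc(C[CH:4]=[O:9])cc1`

You asked me how much the barrier of this ring closure changes when the group on one carbon of the diene is swapped and the aldehyde stays as it is.

Across four groups on C5, how far apart do the barriers lie, and what else differs from member to member beside them?

Let us take it slowly and start with a drawing, the formyl member with its reacting atoms numbered: `O=C[C:5]([CH:8]=[CH2:2])=[CH2:7].Brc1ccc(C[CH:4]=[O:9])cc1>>O=C[C:5]1=[CH:8][CH2:2][O:9][C@H:4](Cc2ccc(Br)cc2)[CH2:7]1`. Look at the aldehyde, `[O:9]=[CH:4]Cc1ccc(Br)cc1`, to begin with. It is the same in all four members: a methylene carbon links a bromine-bearing benzene ring to the carbonyl carbon C4, which is double-bonded to O9. Now look at the diene, `[CH2:2]=[CH:8][C:5](=[CH2:7])C=O`. Its chain runs C7, C5, C8, C2, with one double bond between C7 and C5 and another between C8 and C2, and the group that varies sits on C5.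

Two bonds form, C7-C4 and C2-O9, and no bond breaks outright. Walk around the product, `O=C[C:5]1=[CH:8][CH2:2][O:9][C@H:4](Cc2ccc(Br)cc2)[CH2:7]1`, and you pass C5, C8, C2, O9, C4 and C7, then C5 again: a ring of six atoms. The reacting atoms also form a ring of six atoms at the transition state of every member. Around that ring the remaining bonds rearrange. C5-C8 rises to a double bond. C7-C5 drops to a single bond, C8-C2 drops to a single bond, and C4-O9 drops to a single bond. All of this is common to the series.

So what differs? Beside the formyl member stand `[CH2:2]=[CH:8][C:5](=[CH2:7])C`, the methyl member, `[CH2:2]=[CH:8][C:5](=[CH2:7])Br`, the bromo member, and `[CH2:2]=[CH:8][C:5](=[CH2:7])C(F)(F)F`, the trifluoromethyl member. In each of them the group is bonded directly to C5, one of the six ring atoms. C5 is bonded to C7, one end of the diene, whereas C2 at the other end is reached through C8. The atoms of the group stand in neither new bond. In the product C5 keeps the group and has its double bond to C8.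

You can sort the four by what is drawn. In three members the group reaches C5 through a carbon atom: the methyl and trifluoromethyl groups have three like atoms on that carbon, hydrogens in one and fluorines in the other, and the formyl group has a double bond to oxygen on it. In the bromo member a bromine atom sits on C5 directly. The formyl member brings a second carbonyl group into the reacting pair, and the bromo member a second bromine. Do the three groups bound through carbon stay together in their barriers? Does the group bound through bromine stand apart from them?

Now we need energies. Unless something else is named, barriers are counted from the separated molecules and given in electronic energy, in the gas phase, at ωB97M-V/def2-TZVP//B3LYP-D3(BJ)/def2-SVP. The members are compared by their exo transition states, and the endo ones are left out. How high is each climb? In the calculation, in rising order of the barrier in electronic energy above the separated molecules at ωB97M-V/def2-TZVP//B3LYP-D3(BJ)/def2-SVP in the gas phase: the formyl member, 23.0 kcal/mol, and the bromo member, 23.1 kcal/mol, and the methyl member, 23.6 kcal/mol, and the trifluoromethyl member, 23.6 kcal/mol, about the same. These four values cover a range of 0.6 kcal/mol between the lowest and the highest value of the barrier in electronic energy above the separated molecules at ωB97M-V/def2-TZVP//B3LYP-D3(BJ)/def2-SVP in the gas phase in the series.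

Which other quantity changes from member to member beside the barrier? We will take one at a time, beginning with the energy of the whole reaction: what lies between the two starting molecules and the closed ring in each member? Computed for the four ring closures, in rising order of the reaction energy in electronic energy between the separate, relaxed molecules of the two sides at ωB97M-V/def2-TZVP//B3LYP-D3(BJ)/def2-SVP in the gas phase: the formyl member, -33.1 kcal/mol, and the trifluoromethyl member, -32.2 kcal/mol, about the same; the bromo member, -30.3 kcal/mol, and the methyl member, -29.5 kcal/mol, about the same.

Next come the transition states themselves. Charges are IAO charges and bond orders are Wiberg bond orders in the IAO basis, at B3LYP-D3(BJ)/def2-SVP. Where on the path does the saddle point lie? The transition state is central in all four members. Which of the two new bonds has come further in each member? The distances are the place to look, one member at a time. The forming bonds measure 2.06 Å for C7-C4 and 2.06 Å for C2-O9 at the transition state of the formyl member. Alongside stand 2.03 Å for C7-C4 and 2.07 Å for C2-O9 at the transition state of the bromo member. The distances then run to 2.02 Å for C7-C4 and 2.10 Å for C2-O9 at the transition state of the methyl member; at the transition state of the methyl member, C7-C4 is further along than C2-O9. Then come 2.07 Å for C7-C4 and 2.04 Å for C2-O9 at the transition state of the trifluoromethyl member.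

Now charge, on two atoms of the ring. What does O9 carry as it takes up its new bond to C2? Two members show O9 with a charge of -0.43 e at the transition state of the formyl member and O9 with a charge of -0.43 e at the transition state of the trifluoromethyl member. The remaining two show O9 with a charge of -0.45 e at the transition state of the bromo member and O9 with a charge of -0.46 e at the transition state of the methyl member. And what stands on C7, the end of the diene next to the carbon with the group? The calculation sets out C7 with a charge of -0.27 e at the transition state of the formyl member and C7 with a charge of -0.29 e at the transition state of the trifluoromethyl member. Beside these come C7 with a charge of -0.30 e at the transition state of the bromo member and C7 with a charge of -0.30 e at the transition state of the methyl member.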